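The reacting atoms form a ring of six atoms at the saddle point of this step, and the changes that can be read off the drawn structures all lie within it. The reactant `C=C1[C:6](C)=[NH+:5][CH2:3][C@H:1]1[O-:4]` is a five-membered ring in which the positively charged nitrogen N5 is bonded to the methylene carbon C3 and doubly bonded to C6. C3 is in turn bonded to C1, the carbon that carries the negatively charged oxygen O4. In the product `[H]/[N:5]=[C:6](\C)C(=C)[CH:1]1[O:4][CH2:3]1` the five-membered ring is gone and both formal charges with it. The bond C3-O4 forms, so that C1, C3 and O4 make up a three-membered ring. The bond C3-N5 breaks, which leaves N5 as the neutral nitrogen of an open chain, still doubly bonded to C6. The whole change is written `C=C1[C:6](C)=[NH+:5][CH2:3][C@H:1]1[O-:4]>>[H]/[N:5]=[C:6](\C)C(=C)[CH:1]1[O:4][CH2:3]1`.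

The saddle point and the minima on both sides of it were optimised at B3LYP-D3(BJ)/def2-SVP in the gas phase. The two other levels considered in this case are single points on those geometries. Two questions are then open. How high is the barrier at each of the three levels? And what does the reaction energy come to at each of them?

A convention is needed before any energy is quoted: unless something else is named, an energy here is an electronic energy at B3LYP-D3(BJ)/def2-SVP in the gas phase, and a barrier is counted from the minimum at the reactant end of the path. For the climb to the saddle point the calculation gives the following result: with the saddle point and the minima on both sides kept as optimised at B3LYP-D3(BJ)/def2-SVP, the barrier in electronic energy above the minimum at the reactant end of the path in the gas phase comes to 25.6 kcal/mol at M06-2X/def2-TZVP, 23.1 kcal/mol at ωB97M-V/def2-TZVP and 26.5 kcal/mol at B3LYP-D3(BJ)/def2-SVP.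

The reaction energies are taken in the same sequence of levels. At the geometry's own level the calculation gives a reaction energy of -15.2 kcal/mol in electronic energy between the minima at the two ends of the path at B3LYP-D3(BJ)/def2-SVP in the gas phase. The first of the single-point levels yields a reaction energy of -23.3 kcal/mol in electronic energy between the minima at the two ends of the path at M06-2X/def2-TZVP//B3LYP-D3(BJ)/def2-SVP in the gas phase. The second yields a reaction energy of -21.2 kcal/mol in electronic energy between the minima at the two ends of the path at ωB97M-V/def2-TZVP//B3LYP-D3(BJ)/def2-SVP in the gas phase.

What remains is the shift of the barrier against the level of the geometry, for this one saddle point and for these levels alone. For the first change of level, going from B3LYP-D3(BJ)/def2-SVP to M06-2X/def2-TZVP//B3LYP-D3(BJ)/def2-SVP, in electronic energy in the gas phase, moves the barrier, counted from the minimum at the reactant end of the path, by 0.9 kcal/mol, which counts as about the same. For the second, going from B3LYP-D3(BJ)/def2-SVP to ωB97M-V/def2-TZVP//B3LYP-D3(BJ)/def2-SVP, in electronic energy in the gas phase, lowers the barrier, counted from the minimum at the reactant end of the path, by 3.3 kcal/mol.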